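`FC(F)(F)[C:5]#[N+:9][O-:1].FC(F)(F)/[N:2]=[CH:3]/c1ccccc1>>FC(F)(F)[C:5]1=[N:9][O:1][C@H:3](c2ccccc2)[N:2]1C(F)(F)F`

`[CH:5]#[N+:9][O-:1].FC(F)(F)/[N:2]=[CH:3]/c1ccccc1>>FC(F)(F)[N:2]1[CH:5]=[N:9][O:1][C@H:3]1c1ccccc1`

The two reactions shown share their class: either one, taken from left to right as drawn, is a 1,3-dipolar cycloaddition of a nitrile oxide to an imine.

Both the trifluoromethyl member and the hydrogen member start from the same imine: N2 carries a trifluoromethyl group of its own, C3 carries a hydrogen and a phenyl ring, and a double bond joins the two atoms. The other molecule on the left-hand side is the nitrile oxide, a chain of C5, N9 and O1, with a triple bond between C5 and N9, a positive charge on N9 and a negative charge on O1.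

The right-hand side of each reaction is one neutral molecule, a five-membered ring that runs C5, N9, O1, C3, N2 and back to C5. It has two bonds that the left-hand side lacks: C5-N2 and O1-C3 are new. No link between two atoms is gone as drawn. The triple bond C5-N9 is a double bond on the right-hand side, and N2-C3 drops to a single bond. The formal charges on N9 and O1 are gone as well.

The one group that differs stands on C5. In the trifluoromethyl member C5 bears a trifluoromethyl group, in the hydrogen member a hydrogen atom. On the left-hand side that group sits directly on the nitrile oxide carbon; on the right-hand side it sits on the ring carbon between N9 and N2. On both sides it sits on an atom whose bonds change: C5 is one end of the new bond C5-N2 and of the bond to N9.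

The same structures, those optimised in the gas phase, are used in both media; lower means further towards the negative; at 1.0 kcal/mol or less apart, two reaction energies are too close to call; what is compared throughout is the electronic reaction energy at B3LYP-D3(BJ)/def2-SVP; one definition serves both members: right-hand side less left-hand side, taken between the separate, relaxed molecules of the two sides.

For the reaction energy in the gas phase the calculation returns -34.5 kcal/mol for the trifluoromethyl member and -33.3 kcal/mol for the hydrogen member: the trifluoromethyl member is lower in reaction energy by 1.2 kcal/mol.

The trifluoromethyl member has a reaction energy of -33.5 kcal/mol in a conductor-like polarizable continuum model of acetonitrile, the hydrogen member one of -31.6 kcal/mol: a difference of 1.9 kcal/mol, and the trifluoromethyl member lies lower.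

On paper, the hydrogen member's reaction forwards and the trifluoromethyl member's backwards add up to an exchange, whose energy is the hydrogen member's reaction energy less the trifluoromethyl member's.

Putting the conductor-like model of acetonitrile in place of the gas phase shifts the trifluoromethyl member's reaction energy by +1.0 kcal/mol and the hydrogen member's by +1.7 kcal/mol; the difference between the two changes by 0.7 kcal/mol, from +1.2 kcal/mol to +1.9 kcal/mol.

The count for this class covers 79 pairs built from 66 reactions: a reaction energy shifts by 0.7 kcal/mol in the median, a difference by 0.8 kcal/mol (sizes only); eight in ten differences change by 1.4 kcal/mol at most; 66 pairs can be ranked in the gas phase, and in the conductor-like model of acetonitrile the ranking is unchanged in 65, reversed in none and lost, as too close, in 1; that count includes this pair.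

On a further pair from this class, the difference in the gas phase is kept as the estimate in the conductor-like model of acetonitrile, with 1.4 kcal/mol either way covering eight cases out of ten; of the 66 ranked pairs the ranking survives in 65; single reaction energies are shifted no more than differences in this class: 0.7 kcal/mol against 0.8 kcal/mol in the median; agreement between the two settings is counted; the accuracy of the continuum model is a separate matter.

The rule, applied to this pair, misses by 0.7 kcal/mol, within the 1.4 kcal/mol allowed; the trifluoromethyl member stays the lower member, in the gas phase and in the conductor-like model of acetonitrile.

How often such an estimate holds was counted on some computed cases of the class; for further cases it may hold less often.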